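`COC(=O)C[NH2+:8][BH3-:6].C[C:9](C(F)(F)F)=[O:7]>>COC(=O)C[NH:8][BH2:6].C[C@@H:9](C(F)(F)F)[OH:7]`

`c1ccc([NH2+:8][BH3-:6])cc1.C[C:9](C(F)(F)F)=[O:7]>>c1ccc([NH:8][BH2:6])cc1.C[C@H:9](C(F)(F)F)[OH:7]`

One class holds both reactions shown: taken from left to right as drawn, either one is a transfer of two hydrogens from an amine borane to a carbonyl group.

Apart from the configuration drawn at C9, which is arbitrary as each reaction gives both mirror images of the alcohol, the one thing that differs between the two drawings is the group on N8: the (methoxycarbonyl)methyl member has a methylene carbon there that carries a methyl ester, and the phenyl member has a benzene ring bonded to N8 through one ring carbon. Two molecules stand on the left-hand side of each reaction. One is the amine borane, with N8 bonded to B6; N8 carries H8 and a formal plus charge, and B6 carries H6 and a formal minus charge. The other is a ketone, the same in both members, whose carbonyl carbon C9 bears a methyl group and a trifluoromethyl group, with O7 as the carbonyl oxygen. Two molecules stand on the right-hand side as well: a boron-nitrogen compound with no formal charges on N8 or B6, and an alcohol with its hydroxyl group on C9. The right-hand side has H8-O7 and H6-C9, which the left-hand side lacks. H8-N8 and B6-H6 are gone, and C9-O7 drops to a single bond. The changed group sits directly on N8, on both sides of each reaction, and N8 is one of the atoms whose bonds change. B6 lies one bond beyond N8. C9 and O7 belong to the ketone, which does not carry the group.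

Which member has the lower, that is the more negative, reaction energy is said only for differences above 1.0 kcal/mol; a reaction energy is, for both members, the difference between the separate, relaxed molecules of the two sides, left-hand side subtracted from right-hand side; the reaction energies compared are electronic ones, for the gas phase; structures are not part of the comparison: reactants and products are those optimised at B3LYP-D3(BJ)/def2-SVP for both levels.

The (methoxycarbonyl)methyl member's reaction energy at B3LYP-D3(BJ)/def2-SVP amounts to -25.3 kcal/mol, the phenyl member's to -31.2 kcal/mol; the difference comes to 5.9 kcal/mol, and the lower value belongs to the phenyl member.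

At ωB97M-V/def2-TZVP, -26.5 kcal/mol is computed as the reaction energy of the (methoxycarbonyl)methyl member, -31.1 kcal/mol as that of the phenyl member; the phenyl member's reaction energy is the lower of the two, by 4.6 kcal/mol.

Subtracting the (methoxycarbonyl)methyl member's reaction energy from the phenyl member's gives the energy of a formal exchange: the phenyl member's reaction forwards, the (methoxycarbonyl)methyl member's backwards.

From B3LYP-D3(BJ)/def2-SVP to ωB97M-V/def2-TZVP, -1.2 kcal/mol is the shift of the (methoxycarbonyl)methyl member's reaction energy and +0.1 kcal/mol that of the phenyl member's; the difference between the two changes by 1.3 kcal/mol, from -5.9 kcal/mol to -4.6 kcal/mol.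

Within the class (275 counted pairs from 255 reactions), a pair's difference changes by a median of 0.5 kcal/mol, against 1.7 kcal/mol for a reaction energy alone, both as sizes; in eight pairs out of ten the change is 1.3 kcal/mol or less; of 200 pairs with a lower member at B3LYP-D3(BJ)/def2-SVP, that member is still the lower at ωB97M-V/def2-TZVP in 185, the other one in none, and the call is too close in 15; this pair is one of the pairs counted for the class.

If a pair is a new one of this class, the difference at ωB97M-V/def2-TZVP can be put equal to the one at B3LYP-D3(BJ)/def2-SVP, a rule that is off by 1.3 kcal/mol or less eight times out of ten; of the 200 ranked pairs the ranking survives in 185; single reaction energies are shifted at least twice as much, 1.7 kcal/mol against 0.5 kcal/mol in the median; the 1.3 kcal/mol reflects how the differences scatter, not how accurate either level is.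

For this pair the rule is off by 1.3 kcal/mol, a miss within the 1.3 kcal/mol that covers eight pairs in ten; the phenyl member stays the lower member, at B3LYP-D3(BJ)/def2-SVP and at ωB97M-V/def2-TZVP.

How often such an estimate holds was counted on some computed cases of the class; for further cases it may hold less often.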